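Which of the two ring bonds gives way first? Let us put the step on the board: `CC(C)O/C=[C:7]1\[CH2:4][C:8](=O)[O:2]1>>CC(C)OC=[C:7]=[CH2:4].O=[C:8]=[O:2]`. The step drawn here, read from left to right, is a loss of carbon dioxide from a 4-alkylidene beta-lactone to an allene.

The ring of the reactant has four atoms. Going round it, we meet O2, C7, C4 and C8, and then O2 again. C8 carries the carbonyl oxygen, C4 is a methylene, and C7 has a double bond out of the ring to a carbon bearing the isopropoxy group. On the right-hand side, C7 and C4 stand in the allene, while C8 and O2 leave in carbon dioxide. So two bonds break, C4-C8 and O2-C7. C4-C7 rises to a double bond, and C8-O2 rises to a double bond. Do both breaks happen on one passage over one saddle point, or does an intermediate lie between them? If they share a saddle point, what does each bond look like there?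

We begin with the shape of the path: the path has a single stage. The saddle point has a single imaginary frequency of 865i cm-1. We start from a C4-C8 distance of 1.54 Å at the reactant end of the path and an O2-C7 distance of 1.42 Å. The calculation then places the two bonds at 1.84 Å for C4-C8 and 2.09 Å for O2-C7 at the transition state.

Now the bond orders. The bond orders are of Wiberg's kind, in the IAO basis and the charges are IAO charges, at B3LYP-D3(BJ)/def2-SVP. We read a C4-C8 bond order of 0.50 at the transition state and an O2-C7 bond order of 0.22. C4-C8 stands at 47% of its change in bond order, and O2-C7 stands at 76% of its change in bond order. As for the sequence, along the path O2-C7 changes before C4-C8. How is the motion over the top shared out? Of the stretching of the two breaking bonds in the imaginary mode, C4-C8 makes up 65%. Where between reactant and product does this structure lie? The two breaking bonds have made 62% of their change in bond order on average at the transition state, and the transition state is late.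

Does charge gather on O2 as O2-C7 opens? We read -0.33 e on O2 at the reactant end of the path and -0.49 e on O2 at the transition state. C7 shows 0.09 e on C7 at the reactant end of the path and 0.10 e on C7 at the transition state.

How high is the top? The setting, unless another is named: electronic energy, ωB97M-V/def2-TZVP//B3LYP-D3(BJ)/def2-SVP, the gas phase, with a barrier measured from the reactant at its lowest located minimum. The calculation gives a 51.3 kcal/mol barrier at ωB97M-V/def2-TZVP//B3LYP-D3(BJ)/def2-SVP in the gas phase, in electronic energy, above the reactant at its lowest located minimum. Where does the step end? The two products come out with a -0.2 kcal/mol reaction energy at ωB97M-V/def2-TZVP//B3LYP-D3(BJ)/def2-SVP in the gas phase, in electronic energy, between the separate, relaxed molecules of the two sides.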